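`N/[C:5](=N/[CH:8]=[CH2:3])[NH:2]N`

Which bonds have to be made and broken here? Your labels are C5-C8, N2-C3, N2-C5 and C8-C3, and you read them off the reaction: `N/[C:5](=N/[CH:8]=[CH2:3])[NH:2]N>>N[C:5]1=N[CH:8]1[CH2:3][NH:2]N`. A carbon-carbon bond forms, a carbon-nitrogen bond forms, a carbon-nitrogen bond breaks and a carbon-carbon double bond becomes a single bond: this step and the other members of its class, steps that start from one molecule, taken from two public data sets and computed anew, share this pattern of bonds. For the class it counts which bonds change and which of them share an atom, nothing else in the molecule; no member has more than 10 non-hydrogen atoms.

What do you start from? One open-chain molecule. Look at C5: it carries an amino group, a double bond to an unlabelled nitrogen, and N2. N2 bears one hydrogen and a terminal amino group. The unlabelled nitrogen carries the vinyl group: C8, with one hydrogen, double-bonded to C3, a methylene end. What has to happen at C5? C5-C8 forms, and N2-C5 breaks. And at the terminal carbon of the vinyl group? N2-C3 forms, and C8-C3 drops to a single bond. At the saddle point the reacting atoms C5, C8, C3 and N2 form a ring of four atoms. What do you end with? The new feature of the product is a ring of three atoms: C5, C8 and that nitrogen. C5 now bears the amino group and a double bond to the ring nitrogen; C8 bears one hydrogen and C3; C3 is a methylene carbon joined to N2, which bears its hydrogen and terminal amino group.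

Measured from the minimum at the reactant end of the path, the two barriers share one level, B3LYP-D3(BJ)/def2-SVP in the gas phase, which also gave geometries and harmonic frequencies; in this class one molecule passes through the saddle point. The energy that vibrations keep at absolute zero, the zero-point energy, differs between starting point and saddle point: that difference is added to the electronic barrier. This step's barrier is 98.2 kcal/mol in electronic energy and 95.8 kcal/mol with zero-point energy: a correction of -2.4 kcal/mol. Four in five of 180 counted steps of the class show a correction from -3.8 kcal/mol to -1.2 kcal/mol, median -2.0 kcal/mol; this step's correction lies inside that range. The rule to carry over: electronic barrier less 2.0 kcal/mol gives the barrier with zero-point energy, within 1.8 kcal/mol for at least four in five counted steps. Tried on this step: 98.2 kcal/mol with 2.0 kcal/mol taken off comes to 96.2 kcal/mol; the calculation gives 95.8 kcal/mol: 0.4 kcal/mol off, inside the margin.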